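`[CH:2]#[N+:6][O-:7].CS[C:1]1=[CH:5]C(=O)CCC1`

Let us draw the ring of five atoms in which the bonds change at the transition state: C2, N6 and O7 come from one partner, C1 and C5 from the other. Here is the whole reaction as drawn: `[CH:2]#[N+:6][O-:7].CS[C:1]1=[CH:5]C(=O)CCC1>>CS[C@:1]12CCCC(=O)[C@H:5]1[O:7][N:6]=[CH:2]2`. As drawn, from left to right, this step is a 1,3-dipolar cycloaddition of a nitrile oxide to an alkene.

We read the left side atom by atom. In the open-chain partner, C2 carries one hydrogen and a triple bond to N6; N6 bears a formal positive charge and O7 a formal negative charge. The cyclic partner is a six-membered ring with a ketone. C1 and C5 are joined by a double bond, C5 is bonded to the carbonyl carbon, and C1 carries a sulfur atom with a methyl group on it.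

Now the right side. C1 has four neighbours: the sulfur, C2, C5 and a ring methylene carbon. C5 has O7, C1, the carbonyl carbon and its hydrogen. Two bonds form, C2-C1 and O7-C5, and a new five-membered ring closes on the six-membered one. C1-C5 drops to a single bond. C2-N6 is drawn triple on the left and double on the right.

We put our conventions on the board. Unless something else is named, an energy here is an electronic energy at B3LYP-D3(BJ)/def2-SVP in the gas phase and a barrier is counted from the complex of the two partners. The charges are IAO charges and the bond orders are of Wiberg's kind, in the IAO basis.

We look at the pairs C2-C1 and O7-C5. 4% of the way along the stretch of the path in which the bonds change, the electronic energy at B3LYP-D3(BJ)/def2-SVP in the gas phase lies 16.1 kcal/mol above the complex of the two partners; C2-C1 measures 2.45 Å (bond order 0.08), O7-C5 measures 2.55 Å (0.05).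

Where does the transition state lie? The transition state comes at 32% of the stretch of the path in which the bonds change. For the climb to that saddle point the calculation gives a barrier that comes to 24.5 kcal/mol above the complex of the two partners, in electronic energy at B3LYP-D3(BJ)/def2-SVP in the gas phase. Beside it stands a barrier that comes to 26.7 kcal/mol above the complex of the two partners, in electronic energy at ωB97M-V/def2-TZVP//B3LYP-D3(BJ)/def2-SVP in the gas phase.

How far have the two forming bonds come at that saddle point? Early or late is judged here by the bond orders: on average the two forming bonds have come 32% of their way at the transition state (early under 40%, late over 60%), which makes it early; the place on the way, in per cent of the stretch, is a second measure. Which of the two new bonds has come further there? C2-C1 is further along than O7-C5 at the transition state.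

And do the two bonds change together or one after the other? Along the path C2-C1 changes before O7-C5. In numbers, C2-C1 is half changed at 37% of the stretch of the path in which the bonds change, and O7-C5 is half changed at 56% of that stretch. The path runs in one stage.

We return to the pairs C2-C1 and O7-C5. 99% of the way along the stretch of the path in which the bonds change, the electronic energy at B3LYP-D3(BJ)/def2-SVP in the gas phase lies 14.7 kcal/mol below the complex of the two partners; C2-C1 measures 1.52 Å (bond order 0.99), O7-C5 measures 1.56 Å (0.86). The path goes on beyond the point at 99% of that stretch: the energy there is still 7.8 kcal/mol above the minimum at the product end of the path. The step comes to a reaction energy of -22.5 kcal/mol between the minima at the two ends of the path, in electronic energy at B3LYP-D3(BJ)/def2-SVP in the gas phase. With the geometries unchanged, a better level, ωB97M-V/def2-TZVP, gives this step a reaction energy of -32.6 kcal/mol.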